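The ring of atoms in which the bonds change can be traced in the labelled reaction: `c1ccc([N-:1][N+:8]#[CH:3])cc1.C[CH:5]=[O:2]>>C[C@@H:5]1[N:1](c2ccccc2)[N:8]=[CH:3][O:2]1`.

The step drawn here, read from left to right, is a 1,3-dipolar cycloaddition of a nitrile imine to a carbonyl group.

Which atoms make up that ring? At the saddle point the reacting atoms form a ring of five. Going round it, they are N1, N8, C3, O2 and C5, and the link from C5 back to N1 closes the circuit.

What does the nitrile imine bring to the ring? In `[CH:3]#[N+:8][N-:1]c1ccccc1` three atoms stand in a chain. C3 bears one hydrogen and a triple bond to N8. N8 carries a formal positive charge and is joined to N1. N1 carries a formal negative charge and bears the phenyl group.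

What does the carbonyl partner bring? In `C[CH:5]=[O:2]` C5 bears one hydrogen and the methyl group, and a double bond joins it to O2. O2 bears nothing else.

Which bonds change between these atoms? Two bonds form: C3-O2 joins the end carbon of the chain to the oxygen, and N1-C5 joins the anionic nitrogen to the carbonyl carbon. C3-N8 drops to a double bond. O2-C5 drops to a single bond. Both formal charges are gone from the drawn product.

What is new in the product? In `C[C@H:5]1[O:2][CH:3]=[N:8][N:1]1c1ccccc1` a ring closes through C3-O2 and N1-C5. C3 keeps its hydrogen and now bears O2, C5 is a stereocentre bearing O2, N1, hydrogen and the methyl group, and N1 holds the phenyl group with three neutral bonds.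

B3LYP-D3(BJ)/def2-SVP, gas phase, for energies, geometries and harmonic frequencies alike; in this class two molecules meet at the saddle point, and both barriers count from the separated molecules.

Vibrations keep half a quantum each even at absolute zero: the zero-point energy; its change on the way to the saddle point goes into the barrier.

3.7 kcal/mol in electronic energy, 5.1 kcal/mol with zero-point energy: a correction of +1.4 kcal/mol.

In the 39 reactions counted for this class the median correction is +1.4 kcal/mol, four in five from +0.8 kcal/mol to +1.9 kcal/mol.

Adding 1.4 kcal/mol to the electronic barrier of each of these reactions gave the one with zero-point energy to within 0.6 kcal/mol in at least four cases in five: the margin to keep.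

3.7 kcal/mol plus 1.4 kcal/mol makes 5.1 kcal/mol; computed: 5.1 kcal/mol; the gap, 0.0 kcal/mol, lies inside the margin.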